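Student: How high is the barrier when propene takes up the methyl group and the oxide oxygen of this amine oxide, and what does the number depend on?

Tutor: Let us read the structures before any number. The alkene is `C[CH:8]=[CH2:1]`. C1 is its methylene end, and C8 carries one hydrogen and a methyl group. The other molecule is `O[N@H+:6]([O-:4])[CH3:7]`. Its nitrogen N6 bears a formal positive charge and holds four neighbours: a hydrogen, a hydroxyl group, the methyl carbon C7 and the oxide oxygen O4, which bears the formal negative charge. The product is `C[CH:8]([CH2:1][O:4][NH:6]O)[CH3:7]`, and it has no formal charges.

Setting the two sides next to each other tells which bonds change. C1-O4 forms, and the oxide oxygen ends up bridging C1 and N6. C8-C7 forms, which gives C8 a second methyl group. C7-N6 breaks, and N6 keeps its hydrogen, its hydroxyl group and O4. C8-C1 drops to a single bond. A methyl group leaves nitrogen for carbon in the same step in which oxygen binds the other alkene carbon.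

The saddle point and the minima on both sides were optimised at B3LYP-D3(BJ)/def2-SVP in the gas phase; each other level is a single point on those geometries. A word on convention: unless something else is named, an energy here is an electronic energy at B3LYP-D3(BJ)/def2-SVP in the gas phase, and a barrier is counted from the separated molecules.

Three questions are open. What does the dispersion term do to the barrier? What does each of the two other levels do to it? How high is the barrier at each level?

On the dispersion term: at B3LYP-D3(BJ)/def2-SVP, in electronic energy, the D3(BJ) dispersion term lowers the barrier, counted from the separated molecules, by 5.6 kcal/mol. Next comes a level that differs in both its parts: set against B3LYP-D3(BJ)/def2-SVP, M06-2X/def2-TZVP//B3LYP-D3(BJ)/def2-SVP raises the barrier, counted from the separated molecules, by 12.2 kcal/mol, both in electronic energy in the gas phase. Then the remaining one: set against B3LYP-D3(BJ)/def2-SVP, ωB97M-V/def2-TZVP//B3LYP-D3(BJ)/def2-SVP raises the barrier, counted from the separated molecules, by 11.7 kcal/mol, both in electronic energy in the gas phase.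

Now the barriers themselves: with the saddle point and the minima on both sides kept as optimised at B3LYP-D3(BJ)/def2-SVP, the barrier in electronic energy above the separated molecules in the gas phase comes to 56.0 kcal/mol at B3LYP-D3(BJ)/def2-SVP, 61.5 kcal/mol at B3LYP/def2-SVP, 68.1 kcal/mol at M06-2X/def2-TZVP and 67.7 kcal/mol at ωB97M-V/def2-TZVP.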